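In `C[c:5]1[nH:9][c:4](=O)[o:8][c:2]1O` the five-membered ring carries a methyl group on C5, a hydroxyl group on C2 and a carbonyl group on C4. C5 and C2 are neighbours. The ring nitrogen, called N9 on path 4, joins C5 to C4, and the ring oxygen O8 joins C4 to C2, so C4 sits between the two heteroatoms. The fork lies at this carbon.

On paths 1, 2 and 3, C4-O8 breaks and C4-C5 forms, while C2-O8 rises to a double bond and C2-C5 drops to a single bond. The product has a three-membered ring of C5, the nitrogen and C4, with the methyl group and a carboxylic acid group on C5. These three paths are one and the same reaction, which gives both enantiomers, and their drawings differ only in the stereo mark at C5: path 1 leaves that centre open in `C[C:5]1([C:2](=[O:8])O)N[C:4]1=O`, and `C[C@@:5]1([C:2](=[O:8])O)N[C:4]1=O` of path 2 and `C[C@:5]1([C:2](=[O:8])O)N[C:4]1=O` of path 3 are mirror images. Any gap between the numbers of these paths comes only from the shapes of the structures computed, not from the hand or stereo mark drawn. On path 4, N9-C4 breaks and C4-C2 forms, while N9-C5 rises to a double bond and C2-C5 drops to a single bond. Its product, `[H]/[N:9]=[C:5](\C)[C:2]1(O)O[C:4]1=O`, has a three-membered ring of C2, the ring oxygen and C4, with the hydroxyl group on C2 and an exocyclic carbon-nitrogen double bond at C5.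

The forecaster reasoned that paths 1, 2 and 3 would be one chemical event written three ways. It reasoned that mirror-image transition states should have identical energies, and that the open drawing could only be one of the two. The three barriers should then be the same within noise, and the forecaster judged that any order among them could only be arbitrary, by name. The forecaster judged that the ring closed on path 4 would be the more demanding one, and that the departing nitrogen would give less help than the oxygen would on the other paths. The forecaster expected that path 4 would sit clearly highest.

Unless something else is named, an energy here is an electronic energy at ωB97M-V/def2-TZVP on geometries from B3LYP-D3(BJ)/def2-SVP in the gas phase, and a barrier is counted from the minimum at the reactant end of the path. The blind forecast that the barriers would rise in the order path 1, path 2, path 3 and path 4 holds as far as the calculation tells them apart: in rising order of the barrier in electronic energy above the minimum at the reactant end of the path at ωB97M-V/def2-TZVP//B3LYP-D3(BJ)/def2-SVP in the gas phase: path 1, 49.2 kcal/mol, and path 2, 49.2 kcal/mol, and path 3, 49.2 kcal/mol, about the same; path 4, 81.6 kcal/mol.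

For the two drawn configurations at C5, the barrier in electronic energy above the minimum at the reactant end of the path at ωB97M-V/def2-TZVP//B3LYP-D3(BJ)/def2-SVP in the gas phase of path 3 and that of path 2 lie 0.0 kcal/mol apart, which counts as about the same. Since path 2 and path 3 are the same reaction, there is no winner to name. For path 1, with C5 left open, the barrier in electronic energy above the minimum at the reactant end of the path at ωB97M-V/def2-TZVP//B3LYP-D3(BJ)/def2-SVP in the gas phase of path 2 and that of path 1 lie 0.0 kcal/mol apart, which counts as about the same. Across the fork, the barrier in electronic energy above the minimum at the reactant end of the path at ωB97M-V/def2-TZVP//B3LYP-D3(BJ)/def2-SVP in the gas phase of path 4 lies 32.4 kcal/mol above that of path 2. Turning to the products, in rising order of the reaction energy in electronic energy between the minima at the two ends of the path at ωB97M-V/def2-TZVP//B3LYP-D3(BJ)/def2-SVP in the gas phase: path 1, 20.1 kcal/mol, and path 2, 20.1 kcal/mol, and path 3, 20.1 kcal/mol, about the same; path 4, 38.7 kcal/mol.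

At the transition state the reacting atoms of every path form a ring of four atoms. The bond orders are of Wiberg's kind, in the IAO basis, at B3LYP-D3(BJ)/def2-SVP. On path 3, C4-C5 stands at 14% of its change in bond order at the transition state of path 3, and C4-O8 stands at 84% of its change in bond order. For this pair of bonds, the two forming and breaking bonds have made 49% of their change in bond order on average. At the transition state of path 3, C4-O8 is further along than C4-C5. On path 4, C4-C2 stands at 40% of its change in bond order at the transition state of path 4, and N9-C4 stands at 66% of its change in bond order. For its pair, the two forming and breaking bonds have made 53% of their change in bond order on average. N9-C4 is further along than C4-C2 at the transition state of path 4. The transition state is central in all four paths. Set side by side, in rising order of the synchronicity at the transition state: path 1, 0.29, and path 2, 0.29, and path 3, 0.29, about the same; path 4, 0.75.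

The calculation also holds a barrier on path 3 of 48.9 kcal/mol in electronic energy above the minimum at the reactant end of the path at B3LYP-D3(BJ)/def2-SVP in the gas phase. Beside it stands a barrier on path 4 of 83.4 kcal/mol in electronic energy above the minimum at the reactant end of the path at B3LYP-D3(BJ)/def2-SVP in the gas phase.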